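Notes on `N#CC[C:2]#[N+:6][N-:9][C:4]1=[C:1]([CH3:5])CCCC1>>N#CC/[CH:2]=[N:6]/[N:9]=[C:4]1/CCCC[C:1]1=[CH2:5]`: H5-C2 has to form and H5-C5 has to break. As drawn, from left to right, this step is a [1,6] shift of hydrogen from a methyl group, cis to the dipole on the far carbon of the vinyl group, to the nitrile carbon of an N-vinyl nitrile imine, giving an azine. This shift is one of two rival steps of this nitrile imine, and this calculation does not show it to beat the other, ring closure to a 4H-pyrazole. On the left is the nitrile imine. C2 bears a methylene carbon that carries the cyano group, and C2 is triple-bonded to N6, which has the formal plus charge. N9 is bonded to N6, has the formal minus charge, and is attached to C4. C4 is double-bonded to C1, and both of these alkene carbons are ring members. The ring is six-membered, and its other four members are all methylene carbons. C5 is the methyl carbon on C1 and bears H5 and two further hydrogens. On the right is the azine, which has no formal charges. H5 passes from C5 to C2. C2 now bears the former H5 and the cyanomethyl chain, and it is double-bonded to N6. C4-N9 rises to a double bond, making C4 an imine carbon in the ring. C1-C4 drops to a single bond. C5-C1 rises to a double bond, and C5 is now a methylene end outside the ring, on C1. Both levels are run on one set of geometries, from B3LYP-D3(BJ)/def2-SVP; electronic energies in the gas phase are used throughout; reaction energies are differences between the reactant and the product, each at its lowest located minimum. This step's reaction energy reads -23.7 kcal/mol at M06-2X/def2-TZVP and -27.0 kcal/mol at ωB97M-V/def2-TZVP, a shift of -3.3 kcal/mol. For this class (99 counted steps), the shift has its median at -3.7 kcal/mol; -5.1 kcal/mol to -2.9 kcal/mol holds eight of ten; this step, one of those counted, lies inside that span. Given a further step of the class, the reaction energy at ωB97M-V/def2-TZVP is estimated as the one at M06-2X/def2-TZVP less 3.7 kcal/mol, give or take 1.4 kcal/mol (how far that span reaches from its median); the margin tells how well the one level can stand in for the other in this class, not how accurate either is. Worked on this step, -23.7 kcal/mol less 3.7 kcal/mol makes -27.4 kcal/mol; the value computed at ωB97M-V/def2-TZVP is -27.0 kcal/mol, 0.4 kcal/mol away, inside the margin; if the 3.7 kcal/mol is left out, the gap comes to 3.3 kcal/mol.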